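How far does the barrier of this step differ from one level of theory to another?

Let us begin with the drawing, since everything else hangs on it: `CS/[CH:5]=[CH:7]/[CH:9]=[CH2:8].Fc1cc(F)cc([CH:3]=[O:4])c1>>CS[C@H:5]1[CH:7]=[CH:9][CH2:8][O:4][C@@H:3]1c1cc(F)cc(F)c1`. Look at the left side. The chain has two carbon-carbon double bonds in a row, and a methylthio group sits on C5, at one terminus. The other terminus, C8, is a methylene end with no substituent. The second molecule is an aldehyde: C3 is double-bonded to O4 and carries a phenyl ring with two fluorine atoms. Each of C5 and C3 therefore bears a group, and on the right these two carbons are joined.

Now count what changes. Two bonds form, C5-C3 and C8-O4, and the product holds a six-membered ring of C5, C7, C9, C8, O4 and C3. C3-O4 drops to a single bond, as do C5-C7 and C9-C8, while C7-C9 rises to a double bond. The step drawn here, read from left to right, is a hetero-Diels-Alder reaction of a diene with a heterodienophile.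

The calculation locates a saddle point for this step, in which the reacting atoms form a ring of six atoms and the shape is exo. That saddle point and the minima on both sides were optimised at B3LYP-D3(BJ)/def2-SVP. Every other level here is a single point on those structures.

Two questions are open. How high is the barrier at the level of the geometries? And what does each other level give for the barrier and the reaction energy?

Here the level is B3LYP-D3(BJ)/def2-SVP in the gas phase, energies are told in electronic energy and a barrier is measured from the separated molecules, save where something else is named. We can start at home, where the step has a barrier of 18.6 kcal/mol above the separated molecules, in electronic energy at B3LYP-D3(BJ)/def2-SVP in the gas phase. Between its two ends lies a reaction energy that comes to -21.9 kcal/mol between the separate, relaxed molecules of the two sides, in electronic energy at B3LYP-D3(BJ)/def2-SVP in the gas phase.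

Let us take one change at a time, with the basis set as the next thing to alter. The step now has a barrier of 23.0 kcal/mol above the separated molecules, in electronic energy at B3LYP-D3(BJ)/def2-TZVP//B3LYP-D3(BJ)/def2-SVP in the gas phase. Set against B3LYP-D3(BJ)/def2-SVP, B3LYP-D3(BJ)/def2-TZVP//B3LYP-D3(BJ)/def2-SVP raises the barrier, counted from the separated molecules, by 4.4 kcal/mol; both barriers are in electronic energy in the gas phase. From end to end, the calculation has a reaction energy that comes to -14.1 kcal/mol between the separate, relaxed molecules of the two sides, in electronic energy at B3LYP-D3(BJ)/def2-TZVP//B3LYP-D3(BJ)/def2-SVP in the gas phase.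

Then come two other functionals, each with the basis set of the geometries. With the next one, the step has a barrier of 16.6 kcal/mol above the separated molecules, in electronic energy at PBE0-D3(BJ)/def2-SVP//B3LYP-D3(BJ)/def2-SVP in the gas phase. Set against B3LYP-D3(BJ)/def2-SVP, PBE0-D3(BJ)/def2-SVP//B3LYP-D3(BJ)/def2-SVP lowers the barrier, counted from the separated molecules, by 2.0 kcal/mol; both barriers are in electronic energy in the gas phase. The two ends of the step are separated by a reaction energy that comes to -30.3 kcal/mol between the separate, relaxed molecules of the two sides, in electronic energy at PBE0-D3(BJ)/def2-SVP//B3LYP-D3(BJ)/def2-SVP in the gas phase.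

One level remains. Here the step has a barrier of 23.1 kcal/mol above the separated molecules, in electronic energy at ωB97X-D/def2-SVP//B3LYP-D3(BJ)/def2-SVP in the gas phase. Its two ends are separated by a reaction energy that comes to -28.0 kcal/mol between the separate, relaxed molecules of the two sides, in electronic energy at ωB97X-D/def2-SVP//B3LYP-D3(BJ)/def2-SVP in the gas phase. Set against B3LYP-D3(BJ)/def2-SVP, ωB97X-D/def2-SVP//B3LYP-D3(BJ)/def2-SVP raises the barrier, counted from the separated molecules, by 4.5 kcal/mol; both barriers are in electronic energy in the gas phase. Outside that comparison, ωB97M-V/def2-TZVP, which benchmarks usually find more accurate, gives this step a barrier of 25.0 kcal/mol and a reaction energy of -23.5 kcal/mol on the same geometries.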